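What sits on the reacting atoms? In `CCOC(=O)[C:2](/[CH:7]=[N:5]/C)=[N+:9]=[N-:4]>>CCOC(=O)[c:2]1[cH:7][n:5](C)[n:4][n:9]1`, C2 carries the ethyl ester group and is bonded both to C7 and to the diazo unit, in which N9 stands next to C2 and N4 stands at the end. C7 bears one hydrogen, and N5 bears a methyl group. As drawn, from left to right, this step is a ring closure of an alpha-diazoimine to a 1,2,3-triazole.

How is the reactant built? `CCOC(=O)[C:2](/[CH:7]=[N:5]/C)=[N+:9]=[N-:4]` is an open chain of five reacting atoms, running N5, C7, C2, N9, N4. The chain carries two formal charges, a plus on N9 and a minus on N4. C7 and N5 are joined by the imine double bond, and across that bond the methyl group is drawn trans to C2. Nitrogen stands at both ends of the chain, and N5 and N4 share no bond in the reactant.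

Which bond is new? N5-N4 forms, and it joins the two ends of the chain. No bond breaks in this step, and each atom of the chain keeps its neighbours.

What becomes of the bonds inside the chain? C7-C2, drawn single in the reactant, gains double-bond character. N5-C7, drawn double in the reactant, gives up that double bond and becomes a ring bond, and so does C2-N9. N9-N4 remains a link between the same two nitrogens, now inside the ring.

What is new in the product? `CCOC(=O)[c:2]1[cH:7][n:5](C)[n:4][n:9]1` holds a five-membered triazole ring with no formal charges. N5 now bears three groups: C7, N4 and the methyl group.

Barriers from the reactant at its lowest located minimum, in electronic energy, in the gas phase, on geometries optimised at B3LYP-D3(BJ)/def2-SVP. This step's barrier reads 7.5 kcal/mol at B3LYP-D3(BJ)/def2-SVP and 8.5 kcal/mol at B3LYP-D3(BJ)/def2-TZVP, a move by +1.0 kcal/mol. The class's own record, 64 steps computed alike: a median move of +1.0 kcal/mol, eight of ten from +0.4 kcal/mol to +1.3 kcal/mol: this step lies inside that span. A next step of this class computed alike: its barrier at B3LYP-D3(BJ)/def2-SVP plus the class's median, give or take 0.6 kcal/mol, is what to expect at B3LYP-D3(BJ)/def2-TZVP: it held in eight of ten or more of these steps. For this step too the sum came within the allowance: 8.5 kcal/mol, 0.0 kcal/mol from its barrier at B3LYP-D3(BJ)/def2-TZVP.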